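The forecaster had the drawn structures of one step, the bonds that change, the level and the medium; it had no number of the calculation. The step as drawn is `c1(ccccc1)OCCC[c:10]1[c:7]([cH:9][c:11]2C([C@H](O[c:1]2[cH:6]1)CCc1ccc(cc1)Cl)(C)C)[O:4][C:8](C)([CH:12]=[CH2:13])C>>c1cc(ccc1Cl)CC[C@@H]1C(C)(C)[C:11]2=[C:1](O1)[CH:6]=[C:10]([C:7](=[O:4])[C@H:9]2[CH2:13][CH:12]=[C:8](C)C)CCCOc1ccccc1`. What happens here is a Claisen rearrangement of an allyl aryl ether.

The labels fix the reading of the drawing. On the left, O4 joins C7 of the benzene ring to C8, a carbon that bears two methyl groups and the vinyl group C13-C12. C9 is a ring carbon with one hydrogen, set between C7 and C11. C13-C9 forms and C8-O4 breaks. On the right, C9 bears the new side chain through C13, C7 carries O4 as a carbonyl oxygen, and the double bond of the side chain lies between C12 and C8.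

How high should the barrier be? The forecaster reasoned that the step would pay for the loss of the benzene ring. It judged that the two methyl groups on C8 should weaken the bond to O4 and bring the barrier down. The forecaster expected the quaternary carbon on C11 to keep the barrier from falling as far as it otherwise might.

How long should the two changing bonds be at the saddle point? The forecaster pictured a loose, dissociative transition state with some ion-pair character. It reasoned that the tertiary centre at C8 would stretch C8-O4 clearly. It expected C13-C9 to remain long, since a loose transition state should delay bond formation.

Now the calculation. The neural network potential OrbMol v2 produced the energies and structures. Values are gas-phase electronic energy, counted from the minimum at the start of the path, save where noted. This step has a reaction energy that comes to 9.6 kcal/mol between the two end minima.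

The height of the saddle point is the next question. This step carries a 34.4 kcal/mol barrier. The blind forecast of 31.0 kcal/mol for the barrier lies 3.4 kcal/mol under the calculated value. The path was followed from a single starting conformer.

What does the six-membered carbon ring look like at the saddle point? The Wiberg bond orders are those of GFN2-xTB. O4-C7 turns into a double bond between the two drawings. The computed structure has a bond order of 1.46 for O4-C7 in the transition structure. The product ring holds C11-C1 and C6-C10 as double bonds. Here the computation finds a bond order of 1.45 for C11-C1 in the transition structure and a bond order of 1.56 for C6-C10. In the product C7-C9, C9-C11 and C7-C10 are single bonds. These come out with a bond order of 1.18 for C7-C9 in the transition structure, a bond order of 1.28 for C9-C11 and a bond order of 1.15 for C7-C10.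

And the three-carbon unit? C12-C8 rises to a double bond and C13-C12 drops to a single bond. For this pair the computed structure shows a bond order of 1.42 for C12-C8 and a bond order of 1.47 for C13-C12.

That leaves the two bonds that form and break. The new bond carries a bond order of 0.33 for C13-C9. For scale, the computation gives a C13-C9 separation of 1.57 Å at the end of the path. Next to it stands C13-C9 at 2.17 Å at the saddle point. The guess of 2.40 Å for C13-C9 is 0.23 Å longer than the calculated value.

The breaking bond carries a bond order of 0.25 for C8-O4. The computed length to compare is C8-O4 at 1.45 Å at the path's start. Against that stands C8-O4 at 2.16 Å in the transition state. The forecast of 2.20 Å for C8-O4 is 0.04 Å longer than the calculated value. The potential mimics ωB97M-V in def2-TZVPD. To match DFT on similar steps, the energy of the saddle point was lowered by three tenths of a kcal/mol.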